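`CC(/[C:6](C)=[CH:8]\C)[NH:7]C`

C8-N7 and C8-C6 are the bonds to watch in `CC(/[C:6](C)=[CH:8]\C)[NH:7]C>>C[C@@H]1[C-:6](C)[C@H:8](C)[N@H+:7]1C`. The steps classed with this one are steps that start from one molecule, taken from a public data set and computed anew; they share one pattern of bonds with it: a carbon-nitrogen bond forms and a carbon-carbon double bond becomes a single bond. For the class it counts which bonds change and which of them share an atom, nothing else in the molecule; no member has more than 10 non-hydrogen atoms.

The reactant is an open-chain amine. Its nitrogen, N7, carries one hydrogen and one methyl group, and it is bonded to a saturated carbon that bears a methyl group and a hydrogen. That saturated carbon is bonded in turn to C6, one end of the alkene. C6 carries a methyl group and is double-bonded to C8, the other end of the alkene, which carries a methyl group and a hydrogen. Two atoms stand between N7 and C8 along the chain: the saturated carbon and C6. In this step the new bond C8-N7 forms, and C8-C6 drops to a single bond. The product is a four-membered ring of three carbons and one nitrogen. N7 now bears a formal positive charge. C6 now bears a formal negative charge, and C8 is now bonded to N7. The two charged atoms, N7 and C6, stand opposite each other in the ring, with C8 and the saturated carbon between them.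

The geometries come from B3LYP-D3(BJ)/def2-SVP; the barriers, electronic energies in the gas phase, count from the minimum at the reactant end of the path. 75.9 kcal/mol at B3LYP/def2-SVP, 75.8 kcal/mol at B3LYP-D3(BJ)/def2-SVP: this step's barrier moves by -0.1 kcal/mol between the two. Its class, 96 steps computed alike, has a median of -0.4 kcal/mol for that change, with eight of ten from -1.3 kcal/mol to +0.4 kcal/mol: this step lies inside that span. The class's median move is small, -0.4 kcal/mol, so it is the allowance that counts; what carries over to a next step computed alike is the barrier at B3LYP/def2-SVP plus the class's median, with an allowance of 0.9 kcal/mol, as an estimate of the barrier at B3LYP-D3(BJ)/def2-SVP: in the class itself that held for eight of ten or more of the steps. If nothing is added, this step's barrier at B3LYP/def2-SVP is 0.1 kcal/mol off the one at B3LYP-D3(BJ)/def2-SVP; with the median added the sum reads 75.5 kcal/mol and misses by 0.3 kcal/mol: within the allowance; here the barrier at B3LYP/def2-SVP taken as it is lies nearer than the sum. This step belongs to the 96 steps counted.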